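In `CO[CH:2](OC)[B-:4](OC)(OC)[N:1](C)[Cl:3]`, boron B4 bears a formal negative charge and four substituents: two methoxy groups, the carbon C2 and the nitrogen N1. C2 carries two methoxy groups and one hydrogen, and N1 carries a methyl group and the chlorine Cl3. The reaction as drawn is `CO[CH:2](OC)[B-:4](OC)(OC)[N:1](C)[Cl:3]>>CO[CH:2](OC)[N:1](C)[B:4](OC)OC.[Cl-:3]`.

As drawn, from left to right, this step is a shift of carbon from boron to nitrogen with loss of chloride.

Three bonds must change: C2-N1 forms, while C2-B4 and N1-Cl3 break. On the product side, boron has three neighbours and no formal charge, N1 remains attached to B4, and chlorine stands alone as chloride.

From these structures the forecaster reasoned that the two methoxy groups on B4 would make boron eager to shed a substituent and return to a neutral trigonal state. The methoxy groups on C2 should ease the migration by lone-pair donation into a partly positive carbon. The forecaster judged the N1-Cl3 bond weak and polarised, and it thought chloride an excellent leaving group. N1 should then be ready to accept the migrating carbon. It expected a facile migration.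

For the whole step, the forecaster reasoned that a weak N1-Cl3 bond and the C2-B4 bond would be traded for a strong C2-N1 bond. The boron-nitrogen bond should gain from lone-pair donation into the empty boron p orbital, and the charge should end on a solvated chloride. It expected the step to run downhill.

Here the level is ωB97M-V/def2-TZVP//B3LYP-D3(BJ)/ma-def2-SVP (with p functions on hydrogen) in a conductor-like polarizable continuum model of tetrahydrofuran, energies are told in electronic energy and a barrier is measured from the reactant at its lowest located minimum, save where something else is named; the geometries were optimised in that medium too. For the saddle point of this step the calculation finds a barrier that comes to 21.0 kcal/mol in electronic energy above the reactant at its lowest located minimum at ωB97M-V/def2-TZVP//B3LYP-D3(BJ)/ma-def2-SVP (with p functions on hydrogen) in a conductor-like polarizable continuum model of tetrahydrofuran. The blind forecast of 12.0 kcal/mol for the barrier in electronic energy above the reactant at its lowest located minimum at ωB97M-V/def2-TZVP//B3LYP-D3(BJ)/ma-def2-SVP (with p functions on hydrogen) in a conductor-like polarizable continuum model of tetrahydrofuran came out 9.0 kcal/mol too low.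

The minimum at the reactant end of the path is a starting point of its own. The same saddle point has a barrier that comes to 15.0 kcal/mol in electronic energy above the minimum at the reactant end of the path at ωB97M-V/def2-TZVP//B3LYP-D3(BJ)/ma-def2-SVP (with p functions on hydrogen) in a conductor-like polarizable continuum model of tetrahydrofuran.

A further choice is the level of theory, and on the geometries optimised at B3LYP-D3(BJ)/ma-def2-SVP (with p functions on hydrogen), the saddle point's and those of the minima on both sides, the barrier in electronic energy above the reactant at its lowest located minimum in a conductor-like polarizable continuum model of tetrahydrofuran comes to 9.3 kcal/mol at B3LYP-D3(BJ)/ma-def2-SVP (with p functions on hydrogen), 20.3 kcal/mol at M06-2X/def2-TZVP, 15.8 kcal/mol at PBE0-D3(BJ)/def2-TZVP and 21.0 kcal/mol at ωB97M-V/def2-TZVP.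

The medium comes last. Going from the gas phase to a conductor-like polarizable continuum model of tetrahydrofuran at B3LYP-D3(BJ)/ma-def2-SVP (with p functions on hydrogen), both on the geometries optimised in a conductor-like polarizable continuum model of tetrahydrofuran, in electronic energy, lowers the barrier, counted from the reactant at its lowest located minimum, by 1.6 kcal/mol. A second medium gives a shift of its own: going from the gas phase to a conductor-like polarizable continuum model of dichloromethane at B3LYP-D3(BJ)/ma-def2-SVP (with p functions on hydrogen), both on the geometries optimised in a conductor-like polarizable continuum model of tetrahydrofuran, in electronic energy, lowers the barrier, counted from the reactant at its lowest located minimum, by 1.7 kcal/mol. A third completes the series: going from the gas phase to a conductor-like polarizable continuum model of water at B3LYP-D3(BJ)/ma-def2-SVP (with p functions on hydrogen), both on the geometries optimised in a conductor-like polarizable continuum model of tetrahydrofuran, in electronic energy, lowers the barrier, counted from the reactant at its lowest located minimum, by 2.0 kcal/mol.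

The step leads to chloride and the neutral boron compound. The calculation assigns it a -71.8 kcal/mol reaction energy in electronic energy between the separate, relaxed molecules of the two sides at ωB97M-V/def2-TZVP//B3LYP-D3(BJ)/ma-def2-SVP (with p functions on hydrogen) in a conductor-like polarizable continuum model of tetrahydrofuran. The blind forecast of -55.0 kcal/mol for the reaction energy in electronic energy between the separate, relaxed molecules of the two sides at ωB97M-V/def2-TZVP//B3LYP-D3(BJ)/ma-def2-SVP (with p functions on hydrogen) in a conductor-like polarizable continuum model of tetrahydrofuran came out 16.8 kcal/mol too high. The path has a -79.3 kcal/mol reaction energy in electronic energy between the minima at the two ends of the path at ωB97M-V/def2-TZVP//B3LYP-D3(BJ)/ma-def2-SVP (with p functions on hydrogen) in a conductor-like polarizable continuum model of tetrahydrofuran. Its ends also show a -85.3 kcal/mol reaction energy in electronic energy between the minima at the two ends of the path at B3LYP-D3(BJ)/ma-def2-SVP (with p functions on hydrogen) in a conductor-like polarizable continuum model of tetrahydrofuran.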